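The question is which bonds change in the step `C/[N:3]=[C:5](C)\[CH:2]=[CH:9]/N>>C[N:3]1[C:5](C)=[CH:2][CH:9]1N`, and what its barrier comes to in two kinds of calculation, for this step and as a guide to a next one of its class. A methyl group sits on N3 and a second methyl group on C5; C2 and C9 each carry one hydrogen, and C9 also bears an amino group. Steps of two public data sets, computed anew, with the same pattern of forming, breaking and order-changing bonds between the same elements make up its class.

The reactant `C/[N:3]=[C:5](C)\[CH:2]=[CH:9]/N` is an open chain with no ring and no formal charge. Along this chain, N3 is double-bonded to C5, C5 is single-bonded to C2, and C2 is double-bonded to C9. N3 and C9 are the two ends of the chain, and the reactant has no bond between them. The four reacting atoms are one nitrogen and three carbons; the amino nitrogen and the two methyl carbons stand outside the set of bonds that change. One molecule goes in and one comes out, with the same atoms on both sides, and no atom leaves.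

The new bond is C9-N3, which joins the two ends of the chain. C5-N3 drops to a single bond, C5-C2 rises to a double bond, and C2-C9 drops to a single bond. One bond forms, none breaks, and three change their order. At the saddle point, the reacting atoms N3, C5, C2 and C9 form a ring of four atoms.

The product `C[C:5]1=[CH:2][CH:9](N)[N:3]1C` holds a four-membered ring of one nitrogen and three carbons, and in this ring C9 bears its hydrogen and the amino group.

Electronic energies in the gas phase, barriers from the minimum at the reactant end of the path; both levels on geometries from B3LYP-D3(BJ)/def2-SVP. This step's barrier is 59.3 kcal/mol at B3LYP/def2-SVP and 59.3 kcal/mol at B3LYP-D3(BJ)/def2-SVP: it moves by 0.0 kcal/mol. In its class, 261 steps computed alike, the same change comes to -0.1 kcal/mol in the median and to between -0.7 kcal/mol and +0.4 kcal/mol in eight of ten: this step lies inside that span. A small median move, -0.1 kcal/mol: what counts on a next step of this class computed alike is the allowance, 0.6 kcal/mol around the barrier at B3LYP/def2-SVP with the median added: it held in eight of ten or more of these steps. For this step the sum is 59.2 kcal/mol and the barrier at B3LYP-D3(BJ)/def2-SVP 59.3 kcal/mol: 0.1 kcal/mol apart, within the allowance; with nothing added the two barriers lie 0.0 kcal/mol apart; this step is one of the 261 steps counted.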